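`CO[C@@H:2]([CH:1]=[CH2:7])[CH2:3][C:9](c1ccccc1)=[CH2:4]`

A: The bond to make is C7-C4 and the bond to break is C2-C3, in `CO[C@@H:2]([CH:1]=[CH2:7])[CH2:3][C:9](c1ccccc1)=[CH2:4]>>CO/[CH:2]=[CH:1]\[CH2:7][CH2:4][C:9](c1ccccc1)=[CH2:3]`.

B: Where do those atoms stand in the reactant?

A: Read along the chain: C7, C1, C2, C3, C9, C4. C7 and C4 are its two methylene ends, each in a double bond. The methoxy group is on C2 and the phenyl ring is on C9.

B: And the other bonds of the chain?

A: C1-C2 rises to a double bond. C3-C9 rises to a double bond. C7-C1 drops to a single bond. C9-C4 drops to a single bond. At the transition state the reacting atoms form a ring of six atoms, a chair.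

B: What do we call the step?

A: As drawn, from left to right, this step is a Cope rearrangement.

B: Then the open questions are these. How high is the barrier? From where is it counted? What happens to the number at other levels, and in a solvent?

A: Start with the convention: energies are given in electronic energy at ωB97M-V/def2-TZVP//B3LYP-D3(BJ)/def2-SVP in the gas phase, unless something else is named, and a barrier is counted from the reactant at its lowest located minimum. For this chair saddle point, the calculation finds a barrier of 36.8 kcal/mol in electronic energy above the reactant at its lowest located minimum at ωB97M-V/def2-TZVP//B3LYP-D3(BJ)/def2-SVP in the gas phase.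

B: And the minimum that the path itself reaches at the reactant end?

A: It is a starting point of its own, and the same saddle point then has a barrier of 34.4 kcal/mol in electronic energy above the minimum at the reactant end of the path at ωB97M-V/def2-TZVP//B3LYP-D3(BJ)/def2-SVP in the gas phase.

B: Now keep the geometries and change the level. What comes out?

A: With the saddle point and the minima on both sides kept as optimised at B3LYP-D3(BJ)/def2-SVP, the barrier in electronic energy above the reactant at its lowest located minimum in the gas phase comes to 29.3 kcal/mol at B3LYP-D3(BJ)/def2-SVP, 30.6 kcal/mol at B3LYP-D3(BJ)/def2-TZVP, 34.2 kcal/mol at M06-2X/def2-TZVP and 36.8 kcal/mol at ωB97M-V/def2-TZVP.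

B: And the shifts against the level of the geometries?

A: Two of them stand beside those barriers. In electronic energy in the gas phase, the change from B3LYP-D3(BJ)/def2-SVP to B3LYP-D3(BJ)/def2-TZVP//B3LYP-D3(BJ)/def2-SVP raises the barrier, counted from the reactant at its lowest located minimum, by 1.3 kcal/mol. Likewise, In electronic energy in the gas phase, the change from B3LYP-D3(BJ)/def2-SVP to M06-2X/def2-TZVP//B3LYP-D3(BJ)/def2-SVP raises the barrier, counted from the reactant at its lowest located minimum, by 4.9 kcal/mol.

B: Last, the medium. There are two solvents, each in two continuum models. What happens to the barrier in each?

A: Beginning with one solvent, going from the gas phase to a conductor-like polarizable continuum model of acetonitrile at B3LYP-D3(BJ)/def2-SVP, in electronic energy, moves the barrier, counted from the reactant at its lowest located minimum, by 0.2 kcal/mol, which counts as about the same. Staying with it, going from the gas phase to the SMD (solvation model based on density) continuum model of acetonitrile at B3LYP-D3(BJ)/def2-SVP, in electronic energy, moves the barrier, counted from the reactant at its lowest located minimum, by 0.5 kcal/mol, which counts as about the same. Now the second solvent: going from the gas phase to a conductor-like polarizable continuum model of toluene at B3LYP-D3(BJ)/def2-SVP, in electronic energy, moves the barrier, counted from the reactant at its lowest located minimum, by 0.0 kcal/mol, which counts as about the same. Staying with that one, going from the gas phase to the SMD (solvation model based on density) continuum model of toluene at B3LYP-D3(BJ)/def2-SVP, in electronic energy, moves the barrier, counted from the reactant at its lowest located minimum, by 0.1 kcal/mol, which counts as about the same.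

B: Where does the step lead, with the methoxy group on the new double bond and the phenyl ring still on C9?

A: The step has a reaction energy of -4.3 kcal/mol in electronic energy between the minima at the two ends of the path at ωB97M-V/def2-TZVP//B3LYP-D3(BJ)/def2-SVP in the gas phase.

B: The same step has a reaction energy of -5.4 kcal/mol in electronic energy between the minima at the two ends of the path at B3LYP-D3(BJ)/def2-SVP in the gas phase.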